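What could the forecaster see, and what not? It saw the drawn structures, the bonds that change, the level and the medium. It saw no energy and no length. The step it saw was this: `CC(C)(C)O[C@@](Oc1ccccc1)([N@H+:8]1CCC[C@H]1C(=O)N1CCN(Cc2ccccn2)CC1)[O-:6].c1c[nH:2][c:5](cc1)=[O:1]>>C1CN(C(=O)[C@H]2[N:8]([C@@](OC(C)(C)C)(Oc3ccccc3)[OH:6])CCC2)CCN1Cc1ncccc1.[n:2]1cccc[c:5]1[OH:1]`.

In the substrate, O6 carries the negative formal charge and N8 the positive one, with H8 on N8. In the pyridone, H2 sits on N2 and O1 is double-bonded to C5. In the products, the former H2 sits on O6 and the former H8 sits on O1. O6-H2 and H8-O1 form; N8-H8 and N2-H2 break.

In kind, the step is a proton relay via 2-pyridone which converts a zwitterionic tetrahedral adduct into the neutral one.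

What would the structures alone say about the barrier? The forecaster reasoned that the charge-separated adduct would be poorly stabilised in the gas phase. It reasoned that removing the separated charges should release a great deal of energy. That gain should outweigh the supposed cost of forming the hydroxypyridine, which the forecaster mistook for the less favourable tautomer, though on its own in the gas phase it is slightly the more stable one. The step should therefore be strongly downhill, and such a step should have a very small barrier. The forecaster argued that both transfers would run between electronegative atoms across short contacts. Little movement of heavy atoms should then be needed.

And what of the shape of the saddle point? The forecaster thought that the oxyanion at O6 would be the strongest base present. It expected a concerted but asynchronous event with H2 in front. It reasoned that transfer to O6 would neutralise the most concentrated charge. H2 should be past the midpoint at the transition state, closer to O6 than to N2. It should be shared between the two atoms, because the forecaster expected the motions to be coupled.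

Before any energy can be judged, its basis has to be known.

The energies and coordinates stem from OrbMol v2, a neural network potential.

Energies are gas-phase electronic energy, measured from the starting minimum; at the reactant end the molecules form one complex.

What is the balance of the step? The calculation yields a reaction energy of -1.1 kcal/mol, between the two end minima, the products staying together as one complex. At this level, and between these minima, the step is less downhill than the forecaster expected.

And how high does the barrier lie? The computed answer is a 5.0 kcal/mol barrier. Only one starting arrangement and conformer of the partners was followed.

The blind guess of 3.0 kcal/mol for the barrier came out 2.0 kcal/mol too low.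

What has to be known about the saddle point is the state of each bond, so take the proton H8 to begin with. The optimised structures have N8-H8 measuring 1.05 Å in the path's first minimum and N8-H8 at 1.11 Å in the transition state. On the oxygen side of that proton they have H8-O1 of length 1.00 Å at the product end and H8-O1 at 1.46 Å at the saddle.

Can lengths alone say how far a bond has changed? A second measure helps here: GFN2-xTB gave the bond orders, of Wiberg's kind. Around H8, the transition state shows a bond order of 0.67 for N8-H8 at the saddle and a bond order of 0.22 for H8-O1. Around H2, it shows a bond order of 0.35 for N2-H2 and a bond order of 0.51 for O6-H2. On the pyridone, the calculation shows a bond order of 1.39 for O1-C5.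

That leaves the lengths around H2. In the calculation, the pyridone nitrogen side has N2-H2 at 1.05 Å at the start of the path and N2-H2 at 1.36 Å at the saddle point.

The guess of 1.30 Å for N2-H2 came out 0.06 Å too short.

And on the side of the receiving oxygen? The computed structures have O6-H2 measuring 1.00 Å at the product end and O6-H2 at 1.15 Å at the saddle.

The guess of 1.16 Å for O6-H2 came out 0.01 Å too long. The potential approximates ωB97M-V in def2-TZVPD. The energy of the saddle point was lowered by three tenths of a kcal/mol, to agree with DFT on similar steps. Zero-point energy is missing from the electronic energies, and a hydrogen moves in this step.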